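Let us begin with what the forecaster could see and what it could not. It had the structures, the list of bonds that change, the level and the medium in front of it, and it had no number from the calculation. So we put the step on the board exactly as it had it: `CCC[C@:2]1(CC)[CH2:8][C:5](=O)[O:4]1>>CCC[C:2](CC)=[O:4].O=[C:5]=[CH2:8]`.

The step drawn here, read from left to right, is a [2+2] cycloreversion of a beta-lactone to a ketene and a carbonyl compound.

The reactant carries a four-membered ring. Going round that ring we meet C2, C8, C5 and O4. C2 bears a propyl group and an ethyl group besides the ring oxygen, and C5 is the carbonyl carbon of the lactone. The bonds C8-C2 and O4-C5 break. C2-O4 rises to a double bond in the ketone, and C8-C5 rises to a double bond in the ketene. None of this tells us how stretched the two breaking bonds are at the top of the path, how high that top lies, or where along the path it comes.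

The forecaster reasoned that C2 could carry positive charge as a tertiary, oxygen-bearing center once C8-C2 stretches. It reasoned that C8 would take up negative charge and spread it onto the carbonyl oxygen at C5. The forecaster judged this distortion cheaper than the reverse charge separation across O4-C5. So C8-C2 should be strongly stretched at the transition state, while O4-C5 should stay closer to its ester value. The forecaster reasoned that two strong single bonds must give way to two pi bonds. It concluded that the dialkyl substitution at C2 would lower the barrier only somewhat. The forecaster expected a central transition state, with one bond largely broken and the other partly broken in a moderately endothermic reaction.

Now we turn to the calculation, and we start with the motion that carries the step. That motion has a single imaginary frequency of 449i cm-1. C8-C2 makes up 43% of the stretching of the two breaking bonds in the imaginary mode, and O4-C5 makes up 57% of the stretching of the two breaking bonds in the imaginary mode. Along the path the bonds change in one stage.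

We take the carbon-carbon bond of the ring next. The optimised structures take it from C8-C2 at 1.55 Å at the reactant end of the path to C8-C2 at 2.36 Å at the transition state. The forecast of 2.15 Å for C8-C2 came out 0.21 Å too short.

The acyl bond is the other one on our list. Here the path runs from O4-C5 at 1.36 Å at the reactant end of the path to O4-C5 at 1.67 Å at the transition state. The forecast of 1.75 Å for O4-C5 came out 0.08 Å too long, which counts as a hit.

Lengths alone leave open how much bonding remains, so we write up a second set of quantities. Charges are IAO charges and bond orders are Wiberg bond orders in the IAO basis, at B3LYP-D3(BJ)/def2-SVP. The two ring bonds that break have C8-C2 with a bond order of 0.30 at the transition state and O4-C5 with a bond order of 0.54. The other two ring bonds have C8-C5 with a bond order of 1.38 and C2-O4 with a bond order of 1.33. On the atoms of the breaking carbon-carbon bond, the computed charges start with C2 with a charge of 0.24 e at the reactant end of the path and continue to C2 with a charge of 0.38 e at the transition state. Its partner has C8 with a charge of -0.33 e at the reactant end of the path and then C8 with a charge of -0.48 e at the transition state.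

How far along is the whole change at the top? C8-C2 stands at 69% of its change in bond order, and O4-C5 stands at 49% of its change in bond order. On average the two breaking bonds stand at 59% of their change in bond order, and the calculation adds a synchronicity of 0.83 at the transition state. The blind forecast that the transition state would be central holds: the saddle point is central.

That leaves the energies, the last thing to put on the board. What follows is free energy (harmonic, 1 M) at ωB97M-V/def2-TZVP on geometries from B3LYP-D3(BJ)/def2-SVP in the gas phase wherever nothing else is named, with each barrier counted from the reactant at its lowest located minimum. Across the whole step the calculation has a reaction energy in free energy (harmonic, 1 M) between the separate, relaxed molecules of the two sides at ωB97M-V/def2-TZVP//B3LYP-D3(BJ)/def2-SVP in the gas phase that comes to 12.0 kcal/mol. For the climb itself it has a barrier of 52.3 kcal/mol in free energy (harmonic, 1 M) above the reactant at its lowest located minimum at ωB97M-V/def2-TZVP//B3LYP-D3(BJ)/def2-SVP in the gas phase. The blind forecast of 52.0 kcal/mol for the barrier in free energy (harmonic, 1 M) above the reactant at its lowest located minimum at ωB97M-V/def2-TZVP//B3LYP-D3(BJ)/def2-SVP in the gas phase came out 0.3 kcal/mol too low, which counts as a hit.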